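`CC(C)(OC(F)(F)F)[C:3]#[CH:1].Cl[B:6](Cl)[Cl:8]`

Which bonds change when this terminal alkyne meets boron trichloride, and how high is the barrier of the step? C1 is the terminal alkyne carbon and bears one hydrogen. Its partner in the triple bond, C3, bears a quaternary carbon, and that carbon carries two methyl groups and a trifluoromethoxy group attached through oxygen. B6 is a three-coordinate boron bearing three chlorine atoms, of which Cl8 is the one that moves. The reaction as drawn is `CC(C)(OC(F)(F)F)[C:3]#[CH:1].Cl[B:6](Cl)[Cl:8]>>CC(C)(OC(F)(F)F)/[C:3](=[CH:1]/[B:6](Cl)Cl)[Cl:8]`. The step drawn here, read from left to right, is a haloboration of an alkyne, boron and the halogen adding to one side over four centres. The alkyne `[CH:1]#[C:3]C(C)(C)OC(F)(F)F` and boron trichloride `Cl[B:6](Cl)[Cl:8]` react in one drawn step, and no other atom of either molecule takes part in a drawn bond change. Two bonds form, C1-B6 and C3-Cl8, and one breaks, B6-Cl8. C1-C3 drops to a double bond. In the product C1 bears B6 and its hydrogen, C3 bears Cl8 and the quaternary carbon, and B6 bears two chlorine atoms, with Cl8 cis to B6 across the new double bond. Electronic energies in the gas phase, barriers from the separated molecules; both levels on geometries from B3LYP-D3(BJ)/def2-SVP. The barrier of this step: 10.8 kcal/mol at B3LYP-D3(BJ)/def2-SVP; 15.0 kcal/mol at B3LYP-D3(BJ)/def2-TZVP; the move, +4.2 kcal/mol. In its class 87 steps are computed alike, median move +4.1 kcal/mol; eight of ten are found in the span from +2.8 kcal/mol to +5.2 kcal/mol: this step lies inside that span. The B3LYP-D3(BJ)/def2-TZVP barrier of a next step computed alike is estimated from its B3LYP-D3(BJ)/def2-SVP barrier by adding the class's median, and 1.3 kcal/mol is the allowance: eight of ten or more of the steps counted came within the allowance. Taken as it is, this step's barrier at B3LYP-D3(BJ)/def2-SVP misses the one at B3LYP-D3(BJ)/def2-TZVP by 4.2 kcal/mol; the sum with the median, 14.9 kcal/mol, is 0.1 kcal/mol off, within the allowance. This step belongs to the 87 steps counted.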